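`c1ccc(C[S@:8]([S:6][CH3:7])=[O:3])cc1`

The ring in which the bonds change has five atoms, H7, C7, S6, S8 and O3, and they stand in this reaction as drawn: `c1ccc(C[S@:8]([S:6][CH3:7])=[O:3])cc1>>[CH2:7]=[S:6].c1ccc(C[S:8][OH:3])cc1`. As drawn, from left to right, this step is a syn elimination of a thiosulfinate over five centres, giving a thiocarbonyl compound and a sulfenic acid. On the left is one molecule, `[CH3:7][S:6][S@:8](=[O:3])Cc1ccccc1`, in which two sulfur atoms are joined to each other. S8 is the sulfur that bears oxygen: it has a double bond to O3, carries a benzyl group, and is drawn with a stereo mark that fixes its handedness. S6 is the other sulfur, and it carries C7, a methyl carbon. H7 is one of the three hydrogens on C7. On the right stand two molecules, and no atom on either side is drawn with a formal charge. `[CH2:7]=[S:6]` is thioformaldehyde, built on C7 and S6. `[OH:3][S:8]Cc1ccccc1` is the benzyl sulfenic acid, in which S8 has a single bond to O3 and the former H7 sits on O3. In this product S8 has two bonded neighbours and no stereo mark. H7-O3 is the new bond. H7-C7 is lost, and S6-S8 breaks, which parts the molecule in two. C7-S6 rises to a double bond. S8-O3 drops to a single bond. Energies, geometries and harmonic frequencies alike come from B3LYP-D3(BJ)/def2-SVP, gas phase; in this class one molecule becomes two; both reaction energies are taken between the separate, relaxed molecules of the two sides, the reactant side's energy being taken off the product side's; each species counts as an ideal gas at 1 atm, 298.15 K. The correction of this step is -14.7 kcal/mol: its reaction energy is 23.9 kcal/mol in electronic energy and 9.2 kcal/mol in free energy. One molecule ends as two, so vibration has turned into free motion: the entropy term alone comes to -12.6 kcal/mol; the remaining -2.1 kcal/mol of the correction comes from zero-point energy and thermal enthalpy. Across all classes, over 8,144 computed steps in which one molecule becomes two (none larger than 24 non-hydrogen atoms), the median correction is -15.1 kcal/mol, four in five from -17.1 kcal/mol to -13.3 kcal/mol; without a class to go by, the estimate is the electronic reaction energy less 15.1 kcal/mol, give or take 2.0 kcal/mol. That margin comes from the steps counted, most of which lose a small molecule, and does not hold for every class: many steps that split a molecule take off about 18 kcal/mol. Set apart as this class, 83 counted steps show a median correction of -14.2 kcal/mol, with -15.4 kcal/mol to -13.5 kcal/mol for four in five; this step's own correction lies inside that range. With the class known, take 14.2 kcal/mol off a further step's electronic reaction energy to get the one in free energy, with a margin of 1.2 kcal/mol (how far that range reaches from its median); such a margin covers the correction alone and says nothing of how accurate either reaction energy is. On this step, by the count of molecules alone, 23.9 kcal/mol less 15.1 kcal/mol gives 8.8 kcal/mol, 0.4 kcal/mol from the computed 9.2 kcal/mol: inside the count's margin of 2.0 kcal/mol. Worked with the class's median, 23.9 kcal/mol less 14.2 kcal/mol comes to 9.7 kcal/mol, 0.5 kcal/mol from the computed 9.2 kcal/mol, inside the class's margin of 1.2 kcal/mol; on this step the rule by the count of molecules is the closer of the two.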